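Which bonds change here? Read the step: `[Cu:3]<-1(<-[CH2:2]=[CH:5]1CONC(=O)CN1C(S/C(=C\c2ccc(cc2)C(F)(F)F)C1=O)=O)(<-[P:1](C(C)C)(C(C)C)C(C)C)[B:4]1OCCO1>>[Cu:3](<-[P:1](C(C)C)(C(C)C)C(C)C)[C@@H:5]([CH2:2][B:4]1OCCO1)CONC(=O)CN1C(S/C(C1=O)=C\c1ccc(cc1)C(F)(F)F)=O`. As the drawing has it, C2-B4 forms while Cu3-B4 and Cu3-C2 break. What happens here is the shift of a boryl group from copper to the end carbon of a bound alkene. What else sits on the metal? In the starting complex Cu3 carries triisopropylphosphine and a boryl group. Beside these lies the alkene C5-C2, held side-on, with C5 carrying the side chain that ends in a thiazolidinedione ring and a trifluoromethylphenyl group. The energies and geometries stem from a neural network potential named OrbMol v2; OrbMol v2 aims to copy ωB97M-V/def2-TZVPD, and a small network trained at that level on like steps corrected geometries and energies alike. The complex was computed as a singlet at all three points. The direction of addition was set by the drawing and not chosen by the calculation, and the direction with Cu3 on C2 is not told here. No other reactive group of the molecule was examined.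

The forecaster was given the drawing, the kind of step, the method and a note on the starting form, and no number. The forecaster reasoned that the boryl group was a strong donor with an empty p orbital on B4, and that this orbital took up density from the alkene as it tilted, letting boron attack C2 while the Cu3-B4 bond slid over; it expected a compact, early saddle point. It judged the direction of addition favourable, with boron going to the unhindered end carbon C2 and copper staying on the substituted C5, where the electron-withdrawing oxygen of the side chain helped the growing carbon-copper bond. It took the phosphine for a good donor adding only mild crowding near C5, and the distant ring system for a spectator. It reasoned that the alkene was held only weakly, little of that hold had to be paid back, and the barrier was therefore modest. It expected a strongly downhill step, as a strong carbon-boron bond and a copper-carbon bond replaced a weak copper-boron bond and a carbon-carbon pi bond. It also judged that Cu3-B4 stretched only a little at the transition state, as boron kept bridging.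

What came out? The measure is gas-phase electronic energy, from the first minimum. The path passes over a saddle point 13.3 kcal/mol above the start. The path was followed from a single initial conformer. The guess of 11.0 kcal/mol for the barrier ended up 2.3 kcal/mol too low. And the end of the path? Counted from the start, the final form is 20.9 kcal/mol lower. On the end minus the start the forecaster gave -26.0 kcal/mol, which is 5.1 kcal/mol too low. You also read off an activation barrier of 34.2 kcal/mol for the way back. And the lengths? Cu3-B4 is 2.03 Å at the outset and 2.02 Å at the top. The guess for Cu3-B4 at the saddle, 2.15 Å, proved 0.13 Å too long. Cu3-C2 measures 1.97 Å at the top, against 2.03 Å at the outset and 2.98 Å at the finish. C5-C2 comes to 1.48 Å at the top, against 1.39 Å at the outset and 1.55 Å at the finish. At the outset Cu3-C5 is 2.07 Å, at the top 2.00 Å, at the finish 1.97 Å. At the top Cu3-P1 comes to 2.18 Å; it is 2.26 Å at the outset and 2.22 Å at the finish. C2-B4 is 1.55 Å at the finish. The saddle-point length of C2-B4 is left out, as the method fixes it less well. Only this step of the cycle was calculated.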